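`[Pd:3]([Cl:2])(<-[C:4]1N(C(=C(N1C)C)C)C)[CH2:5][CH2:1]c1ccccc1[C@@H]1N(SC)C([C@@H]1OC)=O`

The organic partner is a benzene ring with an ethyl arm, and that arm sits on Pd3 through its end carbon, C5, while C1 is the arm carbon joined to the ring. Next to the arm on the ring sits a lactam, attached through the carbon beside the lactam nitrogen; that nitrogen carries a methylthio group, and the carbon beside the carbonyl carries a methoxy group. Here is the step, from the alkyl on palladium to the hydride with the alkene held side-on: `[Pd:3]([Cl:2])(<-[C:4]1N(C(=C(N1C)C)C)C)[CH2:5][CH2:1]c1ccccc1[C@@H]1N(SC)C([C@@H]1OC)=O>>[PdH:3]<-1(<-[CH:1](c2ccccc2[C@H]2[C@H](C(N2SC)=O)OC)=[CH2:5]1)(<-[C:4]1N(C(=C(C)N1C)C)C)[Cl:2]`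

In the starting complex Pd3 bears a tetramethyl imidazolylidene carbene and chloride. The carbene carbon C4 lies between the ring nitrogens, and methyl groups sit on both nitrogens and both backbone carbons. At the start H1 and C1 are held by Pd3 in an agostic contact, which the drawing leaves out. What happens here is the loss of a beta hydrogen from a palladium alkyl to the metal. As drawn, Pd3-H1 forms, and C1-H1 breaks; C1 joins Pd3 as part of the bound alkene. At the end the metal holds the carbene, chloride, H1 and the alkene of C1 and C5. Behind both geometries and energies stands OrbMol v2, a neural network potential.

A blind forecaster saw a note on the starting form, the drawing and the kind of step, and no number. It reasoned that the start was already far along the path, with H1 and C1 both touching the metal, and that sliding H1 onto Pd3 needed no dissociation or rotation, so the barrier should be small. It judged C5 and the carbene a strained pair of strong donors lying opposite each other, and took the site opposite chloride to be electrophilic and pulling hard on H1, which would lower the barrier further. It pictured the hydride landing opposite chloride and the alkene taking the place opposite the carbene, relieving that strain. It noted that C1 was benzylic, which weakened its bond to H1, though the bulky lactam might twist the ring and mute the alkene's conjugation with it, and the carbene's methyl groups added only modest crowding. It still reckoned that a broken carbon-hydrogen bond was seldom fully repaid by the new hydride and alkene contacts, so it called the step slightly uphill. It placed the saddle late on a flat surface, with Pd3-H1 nearly finished, C1-H1 strongly stretched and the saddle's energy not far from the product's.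

Now the calculated path. Take the moving hydrogen first. In the reactant form C1-H1 is 1.21 Å, at the saddle point 1.64 Å. Pd3-H1 moves from 1.57 Å at the transition state to 1.54 Å in the product form. Set the forecast beside these figures. The guess for C1-H1 at the saddle point, 1.52 Å, lay 0.12 Å too short. On Pd3-H1 at the saddle point the forecaster gave 1.60 Å, which is 0.03 Å too long. The arm comes next. C5-C1 moves from 1.49 Å through 1.41 Å at the saddle point to 1.36 Å. In the reactant form Pd3-C5 is 2.01 Å, at the saddle point 2.11 Å, in the product form 2.28 Å, and Pd3-C1 runs from 2.31 Å in the reactant form to 2.27 Å in the transition state. The carbene and chloride stay on the metal throughout. Pd3-C4 passes from 2.12 Å in the reactant form to 2.06 Å at the saddle and to 2.00 Å in the product form. In the reactant form Pd3-Cl2 is 2.33 Å, at the saddle point 2.39 Å, in the product form 2.43 Å. On Pd3, C5 lies opposite C4 at the start and the former H1 opposite Cl2 at the end; forms with the ligands rearranged were left out. OrbMol v2 was fitted to ωB97M-V/def2-TZVPD, and a small network trained at that level on like steps corrected its electronic energies. Now for the energies. Counting starts at the starting form, in gas-phase electronic energy. The step takes a climb of 1.6 kcal/mol to the saddle point. The barrier is that of one starting conformer. Counted from the start, the final form is 3.5 kcal/mol lower. For the barrier the forecast came to 5.5 kcal/mol, 3.9 kcal/mol too high. The guess for end minus start, 3.0 kcal/mol, lay 6.5 kcal/mol too high. Keep these cautions in view. One barrier of the step, forward or back, is near the error of the method. The electronic energies contain no zero-point energy, and a hydrogen moves in this step.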